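In `Cl[C:6]1=[CH:7]C[CH:1]=[CH:9]1.C/[N:5]=[CH:4]/C1CC1>>C[N:5]1[C@@H:7]2C[C@@H:1]([CH:9]=[C:6]2Cl)[C@H:4]1C1CC1`, chlorine sits on C6, an inner carbon of the diene in the five-membered ring, and a methylene group links the two diene ends, C1 and C7. On the partner, a methyl group stands on N5 and a cyclopropyl group on C4. As drawn, from left to right, this step is a hetero-Diels-Alder reaction of a diene with a heterodienophile. Two bonds form, C1-C4 and C7-N5. C4-N5 drops to a single bond, C1-C9 drops to a single bond, C6-C7 drops to a single bond, and C9-C6 rises to a double bond. The product `C[N:5]1[C@@H:7]2C[C@@H:1]([CH:9]=[C:6]2Cl)[C@H:4]1C1CC1` keeps chlorine on C6. At the saddle point the reacting atoms form a ring of six atoms, and the arrangement is endo with the cyclopropyl group as reference group. The saddle point and the minima on both sides were optimised at B3LYP-D3(BJ)/def2-SVP, and each further level is a single point on those geometries. How high is the barrier at the level of the geometries, what does the reaction energy come to, and how far do the numbers differ from level to level? What follows is electronic energy at B3LYP-D3(BJ)/def2-SVP in the gas phase, with each barrier counted from the separated molecules, wherever nothing else is named. The calculation finds a barrier of 23.7 kcal/mol at B3LYP-D3(BJ)/def2-SVP in the gas phase, in electronic energy, above the separated molecules, paired with a reaction energy of -15.4 kcal/mol at B3LYP-D3(BJ)/def2-SVP in the gas phase, in electronic energy, between the separate, relaxed molecules of the two sides. The series of single points opens with a barrier of 34.5 kcal/mol at B3LYP/def2-SVP//B3LYP-D3(BJ)/def2-SVP in the gas phase, in electronic energy, above the separated molecules, paired with a reaction energy of -4.3 kcal/mol at B3LYP/def2-SVP//B3LYP-D3(BJ)/def2-SVP in the gas phase, in electronic energy, between the separate, relaxed molecules of the two sides. With B3LYP-D3(BJ)/def2-SVP as the reference, B3LYP/def2-SVP//B3LYP-D3(BJ)/def2-SVP gives a barrier, counted from the separated molecules, that is 10.8 kcal/mol higher, in electronic energy in the gas phase. A change of basis set brings a barrier of 34.6 kcal/mol at B3LYP/6-31G(d)//B3LYP-D3(BJ)/def2-SVP in the gas phase, in electronic energy, above the separated molecules, paired with a reaction energy of -3.0 kcal/mol at B3LYP/6-31G(d)//B3LYP-D3(BJ)/def2-SVP in the gas phase, in electronic energy, between the separate, relaxed molecules of the two sides. With B3LYP-D3(BJ)/def2-SVP as the reference, B3LYP/6-31G(d)//B3LYP-D3(BJ)/def2-SVP gives a barrier, counted from the separated molecules, that is 10.9 kcal/mol higher, in electronic energy in the gas phase. The second family of single points starts with a barrier of 26.6 kcal/mol at M06-2X/6-311+G(d,p)//B3LYP-D3(BJ)/def2-SVP in the gas phase, in electronic energy, above the separated molecules, paired with a reaction energy of -16.4 kcal/mol at M06-2X/6-311+G(d,p)//B3LYP-D3(BJ)/def2-SVP in the gas phase, in electronic energy, between the separate, relaxed molecules of the two sides. With B3LYP-D3(BJ)/def2-SVP as the reference, M06-2X/6-311+G(d,p)//B3LYP-D3(BJ)/def2-SVP gives a barrier, counted from the separated molecules, that is 2.9 kcal/mol higher, in electronic energy in the gas phase. Its companion with the other basis set brings a barrier of 28.9 kcal/mol at M06-2X/def2-TZVP//B3LYP-D3(BJ)/def2-SVP in the gas phase, in electronic energy, above the separated molecules, paired with a reaction energy of -13.8 kcal/mol at M06-2X/def2-TZVP//B3LYP-D3(BJ)/def2-SVP in the gas phase, in electronic energy, between the separate, relaxed molecules of the two sides. With B3LYP-D3(BJ)/def2-SVP as the reference, M06-2X/def2-TZVP//B3LYP-D3(BJ)/def2-SVP gives a barrier, counted from the separated molecules, that is 5.2 kcal/mol higher, in electronic energy in the gas phase. The closing single point brings a barrier of 28.8 kcal/mol at ωB97X-D/6-311+G(d,p)//B3LYP-D3(BJ)/def2-SVP in the gas phase, in electronic energy, above the separated molecules, paired with a reaction energy of -16.6 kcal/mol at ωB97X-D/6-311+G(d,p)//B3LYP-D3(BJ)/def2-SVP in the gas phase, in electronic energy, between the separate, relaxed molecules of the two sides. With B3LYP-D3(BJ)/def2-SVP as the reference, ωB97X-D/6-311+G(d,p)//B3LYP-D3(BJ)/def2-SVP gives a barrier, counted from the separated molecules, that is 5.1 kcal/mol higher, in electronic energy in the gas phase.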